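Notes to self on one step. Begin at the reactant end, with the two partners as drawn and the labels learned properly. The reaction, labels included: `CCC(=O)[C:2]#[N+:8][S-:6].O=S(=O)(c1ccc(Cl)cc1)[C:1]#[N:5]>>CCC(=O)[c:2]1[n:8][s:6][c:1](S(=O)(=O)c2ccc(Cl)cc2)[n:5]1`.

Left partner: a chain of three atoms, C2, N8 and S6. C2 is joined to N8 by a triple bond and also carries the carbonyl carbon of an ethyl ketone. N8 bears a formal plus charge and S6, the end of the chain, a formal minus charge. Right partner: a cyano group, with C1 joined to N5 by a triple bond. C1 is attached to the sulfur of a sulfonyl group, and that sulfur also carries a benzene ring with a chlorine atom opposite it.

Right of the arrow stands a five-membered ring that holds two nitrogens, one sulfur and two carbons. Going round it by label: C2, N8, S6, C1, N5, and back to C2. Two bonds form, C2-N5 and S6-C1. Each new bond joins an end of one partner to an end of the other. Drawn triple on the left, C2-N8 and N5-C1 both stand as ring bonds on the right. The ketone stays on C2 and the sulfonyl group stays on C1.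

The step drawn here, read from left to right, is a 1,3-dipolar cycloaddition of a nitrile sulfide to a cyano group. Along the path the bonds change in one stage.

Energies and bond orders come in next, with two conventions to fix. For the energies, unless the sentence names something else, read every energy as electronic energy at B3LYP-D3(BJ)/def2-SVP in the gas phase and every barrier as measured from the complex of the two partners. For the bonds, the bond orders are of Wiberg's kind, in the IAO basis and the charges are IAO charges.

Two distances to watch at the reactant end of the stretch: C2-N5 and S6-C1. Once 1% of the stretch of the path in which the bonds change lies behind, the electronic energy at B3LYP-D3(BJ)/def2-SVP in the gas phase has come to 2.3 kcal/mol above the complex of the two partners; C2-N5 measures 2.72 Å (bond order 0.04), S6-C1 measures 2.74 Å (0.13).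

Where does the transition state lie? 36% of the stretch of the path in which the bonds change lies before the transition state.

How high is the climb to it? The climb comes out as a barrier that comes to 4.3 kcal/mol above the complex of the two partners, in electronic energy at B3LYP-D3(BJ)/def2-SVP in the gas phase. Beside it stands a barrier that comes to 6.1 kcal/mol above the complex of the two partners, in electronic energy at ωB97M-V/def2-TZVP//B3LYP-D3(BJ)/def2-SVP in the gas phase.

And how far has the bond order of the two new bonds moved at that saddle point? At the transition state the two forming bonds stand, on average, at 19% of their change in bond order; under 40% counts as early and over 60% as late, so it is early; the per cent of the stretch measures something else, the place on the way.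

Back to the same pair, C2-N5 and S6-C1. Once 97% of the stretch of the path in which the bonds change lies behind, the electronic energy at B3LYP-D3(BJ)/def2-SVP in the gas phase has come to 40.2 kcal/mol below the complex of the two partners; C2-N5 measures 1.44 Å (bond order 1.15), S6-C1 measures 1.83 Å (1.08). From the point at 97% of that stretch the energy has 11.6 kcal/mol yet to fall to the minimum at the product end of the path. The step has a -51.8 kcal/mol reaction energy between the minima at the two ends of the path, in electronic energy at B3LYP-D3(BJ)/def2-SVP in the gas phase. For steps of this kind the more reliable ωB97M-V/def2-TZVP puts the reaction energy about 8 kcal/mol lower than B3LYP-D3(BJ)/def2-SVP does, which would make it about -60 kcal/mol for this step.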